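The forecaster could see the drawn structures and the list of bonds that change, and it saw no number from the calculation. The step as drawn is `C[C:7]1=[C:5](c2cccnc2)[CH2:6][C:9](=[O:8])[CH2:2]1>>C[C:7]([C:5](c1cccnc1)=[CH2:6])=[CH2:2].[C-:9]#[O+:8]`.

What do the structures hold? The reactant `C[C:7]1=[C:5](c2cccnc2)[CH2:6][C:9](=[O:8])[CH2:2]1` is a five-membered ring. C9 carries the carbonyl oxygen O8 and is bonded to the two methylene carbons C2 and C6. These are bonded to C7 and C5, the two ends of the ring double bond. C7 carries a methyl group and C5 a pyridyl group. C6-C9 and C2-C9 break, C6-C5 and C7-C2 rise to double bonds, C9-O8 rises to a triple bond, and C5-C7 drops to a single bond. C9 and O8 leave as carbon monoxide `[C-]#[O+]`, and the other ring carbons end up in the diene `C=C(C)C(=C)c1cccnc1`.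

As drawn, from left to right, this step is a cheletropic loss of carbon monoxide from a cyclic ketone to a diene.

How high should the climb be? The forecaster reasoned that both bonds to C9 had to be stretched before the new double bonds gave anything back, and it judged the barrier from that cost.

What should the saddle point look like? The forecaster reasoned that the methyl and pyridyl groups stood on the alkene carbons and acted through conjugation. The forecaster mistakenly thought that the pyridyl group on C5 would delocalize the developing allylic character on its side of the ring, though C5 is the middle carbon of that allyl unit, where a group cannot do so. It expected this supposed delocalization to bias the transition state toward C6-C9. The forecaster judged the methyl group on C7 to be less helpful for C2. C6-C9 should therefore be stretched further than C2-C9. The forecaster pictured both bonds as stretched but unbroken at that point, and it expected a central transition state.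

Now the climb itself. What follows is electronic energy at ωB97M-V/def2-TZVP on geometries from B3LYP-D3(BJ)/def2-SVP in the gas phase wherever nothing else is named, with each barrier counted from the minimum at the reactant end of the path. On the geometries optimised at B3LYP-D3(BJ)/def2-SVP, the saddle point's and those of the minima on both sides, the barrier in electronic energy above the minimum at the reactant end of the path in the gas phase comes to 56.1 kcal/mol at B3LYP-D3(BJ)/def2-SVP, 52.5 kcal/mol at B3LYP-D3(BJ)/def2-TZVP, 63.3 kcal/mol at PBE0-D3(BJ)/def2-SVP, 60.6 kcal/mol at ωB97X-D/def2-TZVP and 57.8 kcal/mol at ωB97M-V/def2-TZVP. The blind forecast of 47.0 kcal/mol for the barrier in electronic energy above the minimum at the reactant end of the path at ωB97M-V/def2-TZVP//B3LYP-D3(BJ)/def2-SVP in the gas phase was 10.8 kcal/mol too low. The step as a whole comes with a 25.7 kcal/mol reaction energy in electronic energy between the minima at the two ends of the path at ωB97M-V/def2-TZVP//B3LYP-D3(BJ)/def2-SVP in the gas phase.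

How long are the two bonds to C9 at the top? The optimised structure starts from a C6-C9 distance of 1.53 Å at the reactant end of the path and a C2-C9 distance of 1.53 Å. The saddle point shows a C6-C9 distance of 2.08 Å at the transition state. The forecast of 2.25 Å for C6-C9 was 0.17 Å too long. For the second bond the calculation has a C2-C9 distance of 2.16 Å. The forecast of 2.05 Å for C2-C9 was 0.11 Å too short, which counts as a hit. C2-C9 at the transition state, 2.16 Å, is longer than C6-C9, 2.08 Å. The forecast that C6-C9 would be stretched further than C2-C9 does not hold.

The remaining question is the look of the transition state. By bond order is meant the Wiberg bond order in the IAO basis, by charge the IAO charge, at B3LYP-D3(BJ)/def2-SVP. The two bonds to C9 show C6-C9 with a bond order of 0.43 at the transition state and C2-C9 with a bond order of 0.39. Within the carbon frame there are C6-C5 with a bond order of 1.38, C7-C2 with a bond order of 1.43 and C5-C7 with a bond order of 1.34. The carbon-oxygen bond has C9-O8 with a bond order of 2.24. On the carbonyl carbon the calculation has a charge of 0.39 e on C9 at the reactant end of the path and a charge of 0.20 e on C9 at the transition state. C6-C9 has made 56% of its change in bond order, and C2-C9 has made 60% of its change in bond order. C2-C9 and C6-C9 are about equally far along at the transition state, with a synchronicity of 0.96 at the transition state. On average the two breaking bonds stand at 58% of their change in bond order at the transition state. Along the path the bonds change in one stage. The blind forecast that the transition state would be central holds: the saddle point is central.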